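All four paths start from the same two molecules, the dipole `C=C/[CH:7]=[N+:1](/C)[O-:9]` and the alkene `O=[N+]([O-])/[CH:8]=[CH:4]/C(F)(F)F`. The dipole is a chain of three atoms: C7, carrying the vinyl group and one hydrogen, is double-bonded to N1, which carries the methyl group and the formal positive charge, and N1 is bonded to O9, which carries the formal negative charge. The alkene has the nitro group on C8 and the trifluoromethyl group on C4. Each path links both ends of the dipole, C7 and O9, to the two alkene carbons. Two bonds form, a ring of five atoms closes, and that ring holds N1 with its methyl group. C7-N1 and C8-C4 each drop to a single bond.

The paths part at the question of which alkene carbon meets which end of the dipole. Two of them go by the name nitro-bearing carbon at carbon: C8, the carbon with the nitro group, bonds to C7, and C4 bonds to O9, as drawn in `C=C/[CH:7]=[N+:1](/C)[O-:9].O=[N+]([O-])/[CH:8]=[CH:4]/C(F)(F)F>>C=C[C@@H:7]1[N:1](C)[O:9][C@@H:4](C(F)(F)F)[C@@H:8]1[N+](=O)[O-]`. The new bonds are C7-C8 and O9-C4. The other two go by the name nitro-bearing carbon at oxygen: C8 bonds to O9, and C4 bonds to C7, as drawn in `C=C/[CH:7]=[N+:1](/C)[O-:9].O=[N+]([O-])/[CH:8]=[CH:4]/C(F)(F)F>>C=C[C@@H:7]1[N:1](C)[O:9][C@@H:8]([N+](=O)[O-])[C@@H:4]1C(F)(F)F`. The new bonds here are C7-C4 and O9-C8. Each of these two ways comes in an endo and an exo form. The two products of such a pair differ in the configuration drawn at C7: compare `C=C[C@@H:7]1[N:1](C)[O:9][C@@H:4](C(F)(F)F)[C@@H:8]1[N+](=O)[O-]`, exo, with `C=C[C@H:7]1[N:1](C)[O:9][C@@H:4](C(F)(F)F)[C@@H:8]1[N+](=O)[O-]`, endo. What does each transition state look like? How high is each barrier?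

At each transition state the reacting atoms form a ring of five atoms. To compare the new bonds there, by bond order is meant the Wiberg bond order in the IAO basis, at B3LYP-D3(BJ)/def2-SVP. On the exo nitro-bearing carbon at carbon path, C7-C8 has made 26% of its change in bond order at the transition state of the exo nitro-bearing carbon at carbon path, and O9-C4 has made 58% of its change in bond order. Turning to the endo nitro-bearing carbon at oxygen path, C7-C4 has made 45% of its change in bond order at the transition state of the endo nitro-bearing carbon at oxygen path, and O9-C8 has made 39% of its change in bond order. The endo nitro-bearing carbon at carbon path has C7-C8 and O9-C4 again: C7-C8 has made 31% of its change in bond order at the transition state of the endo nitro-bearing carbon at carbon path, and O9-C4 has made 56% of its change in bond order. The exo nitro-bearing carbon at oxygen path then has C7-C4 and O9-C8: C7-C4 has made 48% of its change in bond order at the transition state of the exo nitro-bearing carbon at oxygen path, and O9-C8 has made 40% of its change in bond order.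

Each path also has one figure for its pair of bonds. On average the two forming bonds stand at 42% of their change in bond order at the transition state of the exo nitro-bearing carbon at carbon path, and on average the two forming bonds stand at 42% of their change in bond order at the transition state of the endo nitro-bearing carbon at oxygen path. For the other two paths, on average the two forming bonds stand at 44% of their change in bond order at the transition state of the endo nitro-bearing carbon at carbon path, and on average the two forming bonds stand at 44% of their change in bond order at the transition state of the exo nitro-bearing carbon at oxygen path.

How high is each barrier? The level is ωB97M-V/def2-TZVP//B3LYP-D3(BJ)/def2-SVP in the gas phase, the energies are given in electronic energy and a barrier is counted from the separated molecules, unless something else is named. In rising order of the barrier in electronic energy above the separated molecules at ωB97M-V/def2-TZVP//B3LYP-D3(BJ)/def2-SVP in the gas phase: the endo nitro-bearing carbon at carbon path, 2.4 kcal/mol, and the exo nitro-bearing carbon at carbon path, 3.2 kcal/mol, about the same; the exo nitro-bearing carbon at oxygen path, 5.7 kcal/mol; the endo nitro-bearing carbon at oxygen path, 7.9 kcal/mol. On the two paths that form C7-C8 and O9-C4, the barrier in electronic energy above the separated molecules at ωB97M-V/def2-TZVP//B3LYP-D3(BJ)/def2-SVP in the gas phase of the exo nitro-bearing carbon at carbon path and that of the endo nitro-bearing carbon at carbon path lie 0.8 kcal/mol apart, which counts as about the same. The endo nitro-bearing carbon at carbon path and the exo nitro-bearing carbon at carbon path lie too close to name a winner. For the two paths that form C7-C4 and O9-C8, the barrier in electronic energy above the separated molecules at ωB97M-V/def2-TZVP//B3LYP-D3(BJ)/def2-SVP in the gas phase of the exo nitro-bearing carbon at oxygen path lies 3.3 kcal/mol above that of the endo nitro-bearing carbon at carbon path, and the barrier in electronic energy above the separated molecules at ωB97M-V/def2-TZVP//B3LYP-D3(BJ)/def2-SVP in the gas phase of the endo nitro-bearing carbon at oxygen path lies 5.5 kcal/mol above that of the endo nitro-bearing carbon at carbon path.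

In what do the transition states differ? The transition state is central in all four paths. Then there is the balance between the two new bonds of each path. In rising order of the synchronicity at the transition state: the exo nitro-bearing carbon at carbon path, 0.61; the endo nitro-bearing carbon at carbon path, 0.70; the exo nitro-bearing carbon at oxygen path, 0.91, and the endo nitro-bearing carbon at oxygen path, 0.93, about the same. Bond by bond, at the transition state of the endo nitro-bearing carbon at carbon path, O9-C4 is further along than C7-C8, and O9-C4 is further along than C7-C8 at the transition state of the exo nitro-bearing carbon at carbon path.

The four paths end in four distinct products, each with its own reaction energy. In rising order of the reaction energy in electronic energy between the separate, relaxed molecules of the two sides at ωB97M-V/def2-TZVP//B3LYP-D3(BJ)/def2-SVP in the gas phase: the exo nitro-bearing carbon at oxygen path, -38.7 kcal/mol; the endo nitro-bearing carbon at oxygen path, -33.8 kcal/mol; the endo nitro-bearing carbon at carbon path, -32.1 kcal/mol, and the exo nitro-bearing carbon at carbon path, -31.6 kcal/mol, about the same. Does the reaction energy go along with the barrier here?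

Among the four paths, in four of the five pairs that differ in both, the lower barrier in electronic energy above the separated molecules at ωB97M-V/def2-TZVP//B3LYP-D3(BJ)/def2-SVP in the gas phase goes with the higher reaction energy between the separate, relaxed molecules of the two sides, in the other one with the lower.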